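In `CC(C)C[C:9]([C:6](C)=[O:7])=[C:3]=[O:1].CO[C:2]#[CH:5]>>CO[c:2]1[o:7][c:6](C)[c:9](CC(C)C)[c:3](=[O:1])[cH:5]1`, the bonds to be made are O7-C2 and C3-C5.

As drawn, from left to right, this step is a [4+2] cycloaddition of an alpha-oxoketene with an alkyne to a 4H-pyran-4-one.

What does each molecule bring to these two bonds? The left-hand molecule is `C[C:6](=[O:7])[C:9](=[C:3]=[O:1])CC(C)C`. Its C9 carries an isobutyl group and an acetyl group, and it is double-bonded to C3, the ketene carbon, which is double-bonded in turn to O1. In the acetyl group, C6 bears a methyl group and is double-bonded to O7. The partner is `[CH:5]#[C:2]OC`, methoxyethyne, whose C2 carries the methoxy group and whose C5 carries a hydrogen, the two carbons being joined by a triple bond.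

What do the new bonds join? O7-C2 links the acetyl oxygen to the methoxy-bearing carbon, which then holds two oxygens. C3-C5 links the ketene carbon to the hydrogen-bearing end of the alkyne.

What stands on the right-hand side? The single product is `CO[c:2]1[cH:5][c:3](=[O:1])[c:9](CC(C)C)[c:6](C)[o:7]1`, with a six-membered ring of O7, C2, C5, C3, C9 and C6, and O1 as a carbonyl oxygen outside the ring on C3.

Does any bonded pair of atoms come apart? None does; the bonds lost are parts of multiple bonds. O7-C6 drops to a single bond, and C9-C3 drops to a single bond. C6-C9 rises to a double bond, and C2-C5 goes from triple to double.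

Each reaction energy is taken between the separate, relaxed molecules of the two sides; one set of geometries, optimised at B3LYP-D3(BJ)/def2-SVP, serves both levels; electronic energies in the gas phase are used throughout.

The reaction energy of this step is -71.2 kcal/mol at B3LYP/def2-SVP, -77.1 kcal/mol at B3LYP-D3(BJ)/def2-SVP; that is a shift of -5.9 kcal/mol.

For this class (277 counted steps), the shift has its median at -6.0 kcal/mol; -7.2 kcal/mol to -4.8 kcal/mol holds eight of ten; this step is among those counted and lies inside that span.

As to a further step of the class, take 6.0 kcal/mol off the value at B3LYP/def2-SVP, and the result estimates that step's reaction energy at B3LYP-D3(BJ)/def2-SVP, allowing 1.2 kcal/mol (how far that span reaches from its median); the margin tells how well the one level can stand in for the other in this class, not how accurate either is.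

Applied to this step, the rule turns -71.2 kcal/mol into -77.2 kcal/mol (less 6.0 kcal/mol); the calculation at B3LYP-D3(BJ)/def2-SVP has -77.1 kcal/mol; the two values lie 0.1 kcal/mol apart, inside the margin.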